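How high is the barrier for this step at a palladium centre carrying a boronate? The drawing sets out start and end: `[Pd+:2]([c:5]1cc(/C=C/c2ccc(O)cc2)cnc1OCCO)(<-[P:1](C(C)C)(C(C)C)C(C)C)<-[OH:6][B-:4](O)(O)[c:3]1ccc(F)cc1>>[Pd:2]([c:5]1cc(/C=C/c2ccc(O)cc2)cnc1OCCO)(<-[P:1](C(C)C)(C(C)C)C(C)C)([c:3]1ccc(F)cc1)<-[OH:6][B:4](O)O`

What happens here is a transmetalation, in which an aryl group moves from boron to palladium. At the start, Pd2 carries a positive charge and holds a pyridine ring through C5. The ring carbon beside C5 also bonds to the ring nitrogen and bears an ether oxygen with a hydroxyethyl chain. Further round the ring, an alkene bridge leads to a phenol. These outer groups take part in none of the bond changes in the drawing. Pd2 also holds a phosphine and O6, and each of these gives an electron pair to the metal. The phosphine is triisopropylphosphine, bound through P1. B4 carries a negative charge and has four neighbours: O6, two hydroxy groups and C3 of a fluorophenyl ring, with the fluorine across the ring from C3. In the end structure, C3 sits on Pd2, B4 has only its oxygens, and the boron unit stays attached to the metal through O6. Pd2-C3 forms and C3-B4 breaks. Only this step of the coupling was computed, starting from the bound boronate.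

The drawing leaves the geometry open. Which atoms face each other around Pd2 at the top? How far has C3 travelled from boron towards the metal? Does O6 stay on Pd2, and how does the shape at B4 change? What happens to the other bonds at the metal?

Around Pd2, C3 faces P1 and O6 faces C5 at the top. The angle P1-Pd2-C3 is 178° at the top and 177° at the finish. Pd2-C3 moves from 2.34 Å through 2.15 Å at the top to 2.03 Å. C3-B4 is 1.65 Å at the outset and 2.02 Å at the top. Pd2-O6 goes from 2.13 Å at the outset to 2.16 Å at the top. At the top the total of the angles between the oxygens at B4 comes to 342°; it is 329° at the outset and 360° at the finish. Pd2-P1 reads 2.31 Å at the top, against 2.26 Å at the outset and 2.39 Å at the finish. Pd2-C5 keeps the value 1.98 Å from start to end.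

What do these shapes cost, and where does the finish lie relative to the start? Energies are electronic, for the gas phase, and a barrier counts from the starting minimum; a free energy is named as such. Behind the numbers is a neural network potential, OrbMol v2, built to match ωB97M-V/def2-TZVPD; only one starting conformer was followed. The path crosses a saddle point 13.0 kcal/mol above the start in electronic energy. The same top corresponds to a barrier of 11.9 kcal/mol in free energy (298 K, Grimme's low modes). Start and end differ by 0.1 kcal/mol in electronic energy and count as level. The free energy of the step comes to -1.6 kcal/mol.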